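Let us begin with what the forecaster could see, and what it could not. It had the two reactants, `C[CH2:9][NH:6]O` and `N#C[CH:7]=[O:1]`, the product `C[CH2:9][O:1][CH:7](C#N)[NH:6]O`, the list of bonds that change, and the level and medium of the calculation. It had no energy, no length and no bond order. You are in the same position for the next few minutes, so read the structures with me.

What has to happen between the reactant picture and the product picture? N6-C7 forms. C9-O1 forms. C9-N6 breaks. In the reactants N6 carries the ethyl group through C9 and also a hydroxyl group, while C7 is the aldehyde carbon, bonded to O1 and to a cyano group. In the product the ethyl group sits on O1, and C7 is bonded to N6. The reacting atoms N6, C7, O1 and C9 form a ring of four atoms at the transition state.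

How did the forecaster reason from there? The forecaster argued that the cyano group makes C7 strongly electrophilic, so that the attack of N6 on it should cost little and should be largely complete at the saddle point. It reasoned that the expensive part would be the handing over of the ethyl carbon between two heteroatoms inside a four-membered ring. The forecaster thought that nothing would stabilise that carbon while it is shared between nitrogen and oxygen, and it concluded that the barrier should be high. The forecaster judged that the product side would be only slightly favoured, so it expected a central transition state. It pictured the bond from N6 to C9 as considerably stretched but partly intact.

Now to the calculation, geometry before energy. The saddle point shows lengths of 1.50 Å for N6-C7 and 2.30 Å for C9-O1 and 2.25 Å for C9-N6 at the transition state. How far has each bond changed there? You need a convention before you can ask: bond orders are Wiberg bond orders in the IAO basis and charges are IAO charges, at B3LYP-D3(BJ)/def2-SVP on the data set's geometries. With that in hand, the calculation gives a bond order of 0.89 for N6-C7 at the transition state and a bond order of 0.36 for C9-N6. On the shares of change: N6-C7 has made 88% of its change in bond order, C9-N6 has made 65% of its change in bond order, and C9-O1 has made 37% of its change in bond order. Over the whole set, the three forming and breaking bonds have made 63% of their change in bond order on average. And where does the charge sit? The calculation places O1 with a charge of -0.61 e and C7 with a charge of 0.18 e.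

How high is the saddle point? Again a convention comes before the number: energies are given in electronic energy at B3LYP-D3/TZVP in the gas phase, unless something else is named, and a barrier is counted from the separate reactants, each as the data set optimised it on its own. The energies are the RGD1 data set's own, at B3LYP-D3/TZVP; the set assigned the saddle point to this reaction with a trained classifier and reports no path followed from it at a DFT level; bond orders and charges are ours, at B3LYP-D3(BJ)/def2-SVP on the data set's geometries. The calculation gives a barrier in electronic energy at B3LYP-D3/TZVP in the gas phase (above the separate reactants, each as the data set optimised it on its own) that comes to 50.0 kcal/mol. For the two sides it gives a reaction energy in electronic energy at B3LYP-D3/TZVP in the gas phase (between the molecules of the two sides, each as the data set optimised it on its own) that comes to -9.1 kcal/mol. For the way back it gives a 59.0 kcal/mol reverse barrier in electronic energy at B3LYP-D3/TZVP in the gas phase (above the product as the data set optimised it on its own).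

That leaves the verdicts, item by item. On the barrier: the blind forecast of 45.0 kcal/mol for the barrier in electronic energy at B3LYP-D3/TZVP in the gas phase (above the separate reactants, each as the data set optimised it on its own) was 5.0 kcal/mol too low. On the forming bond to C7: the blind forecast of 1.65 Å for N6-C7 at the transition state was 0.15 Å too long, which counts as a hit. On the breaking bond to C9: the forecast of 2.05 Å for C9-N6 was 0.20 Å too short. On the position of the saddle point: the blind forecast that the transition state would be central does not hold: the saddle point is late.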